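`COC(=O)[C:7]1=[CH:11][C@H:9]2[C:6](=O)[O:5][C@@H:3]1[C:10](C1CC1)=[CH:1]2`

The bonds that have to break are C9-C6 and C3-O5, in the reaction `COC(=O)[C:7]1=[CH:11][C@H:9]2[C:6](=O)[O:5][C@@H:3]1[C:10](C1CC1)=[CH:1]2>>COC(=O)[c:7]1[cH:11][cH:9][cH:1][c:10](C2CC2)[cH:3]1.O=[C:6]=[O:5]`. As drawn, from left to right, this step is a retro-Diels-Alder loss of carbon dioxide from the bicyclic adduct of a 2-pyrone and an alkyne. The reactant is a bicyclic lactone. Its bridgehead carbons are C9 and C3, each bearing one hydrogen, and three bridges link them. One bridge is the lactone unit, with the carbonyl carbon C6 on C9 and the ring oxygen O5 on C3. A second runs from C9 through C11 and C7 to C3, with a double bond between C11 and C7; C7 carries the methyl ester group. The third runs from C9 through C1 and C10 to C3, with a double bond between C1 and C10; C10 carries the cyclopropyl group, and C1 and C11 each bear one hydrogen. The product side holds two molecules. One is carbon dioxide, made of C6, its carbonyl oxygen and O5; the O5-C6 bond rises to a double bond. The other is a methyl benzoate with a cyclopropyl group, whose benzene ring is built from C7, C11, C9, C1, C10 and C3. In that ring C3 stands between the carbons that bear the two groups. With C9-C6 and C3-O5 gone, C9 is bonded to C11, C1 and its hydrogen, and C3 to C7, C10 and its hydrogen. The bonds C9-C11, C9-C1, C7-C3 and C3-C10, single in the adduct, gain double-bond character; C11-C7 and C1-C10, the double bonds of the adduct, become bonds of that ring. No new bond joins two atoms that were apart in the adduct. A reaction energy is the difference between the separate, relaxed molecules of the two sides; all energies are electronic energies in the gas phase; one set of geometries, optimised at B3LYP-D3(BJ)/def2-SVP, serves both levels. At B3LYP-D3(BJ)/def2-SVP this step's reaction energy is -44.8 kcal/mol; at B3LYP-D3(BJ)/def2-TZVP it is -50.1 kcal/mol; the shift is -5.3 kcal/mol. Within the class, over 367 counted steps, the median shift is -5.2 kcal/mol, with eight of ten between -6.1 kcal/mol and -4.8 kcal/mol; this step, one of those counted, lies inside that span. With a further step of this class in hand, take 5.2 kcal/mol off the value at B3LYP-D3(BJ)/def2-SVP, and the result estimates that step's reaction energy at B3LYP-D3(BJ)/def2-TZVP, usually to within 0.9 kcal/mol, that span's farthest reach from its median; it is the shift's spread that the margin measures: how near either level comes to the true value is another matter. For this step the rule yields -44.8 kcal/mol less 5.2 kcal/mol, that is -50.0 kcal/mol; the value computed at B3LYP-D3(BJ)/def2-TZVP is -50.1 kcal/mol, a gap of 0.1 kcal/mol, inside the margin.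

How often such an estimate holds was counted on some computed cases of the class; for further cases it may hold less often.

For steps of this kind the more reliable ωB97M-V/def2-TZVP puts the reaction energy about 9 kcal/mol higher than B3LYP-D3(BJ)/def2-TZVP does, which would make it about -41 kcal/mol for this step.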